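Look at the two molecules as they are drawn. The diene `[CH2:2]=[CH:1]/[CH:6]=[CH:3]/C(F)(F)F` carries a trifluoromethyl group on C3, while its other end, C2, is a plain methylene. The partner `[CH2:7]=[C:9](Br)C=O` has a bromine and an aldehyde group on C9, and C7 is a methylene end. Which bonds must change? C2-C9 forms and C3-C7 forms, so a six-membered carbon ring closes. Inside it, C1-C6 rises to a double bond. The bonds C2-C1, C6-C3 and C9-C7 each drop to a single bond. The path we follow is the exo one, with the aldehyde's carbonyl group s-cis to the C9-C7 double bond.

What would you say with no computer at hand? The forecaster reasoned that the trifluoromethyl group makes the diene a poorer donor, and that this should push the barrier up against a plain diene. It thought the bromine and the aldehyde both activate the alkene, so the pairing should still be reasonably matched. For the reaction energy the forecaster assumed the usual release from turning two pi bonds into two sigma bonds. It expected that release to be trimmed by the aldehyde's lost conjugation and by the quaternary carbon bearing bromine.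

Now we need a convention: energies are given in electronic energy at ωB97M-V/def2-TZVP//B3LYP-D3(BJ)/def2-SVP in the gas phase, unless something else is named, and a barrier is counted from the separated molecules. How high is the saddle point? In the calculation this step has a barrier of 17.4 kcal/mol in electronic energy above the separated molecules at ωB97M-V/def2-TZVP//B3LYP-D3(BJ)/def2-SVP in the gas phase. On that height, the blind forecast of 19.5 kcal/mol for the barrier in electronic energy above the separated molecules at ωB97M-V/def2-TZVP//B3LYP-D3(BJ)/def2-SVP in the gas phase came out 2.1 kcal/mol too high. The product side comes with a reaction energy in electronic energy between the separate, relaxed molecules of the two sides at ωB97M-V/def2-TZVP//B3LYP-D3(BJ)/def2-SVP in the gas phase that comes to -50.3 kcal/mol. The blind forecast of -36.0 kcal/mol for the reaction energy in electronic energy between the separate, relaxed molecules of the two sides at ωB97M-V/def2-TZVP//B3LYP-D3(BJ)/def2-SVP in the gas phase came out 14.3 kcal/mol too high.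

Does one saddle point own one number? Keep the geometries and change the level: on the geometries optimised at B3LYP-D3(BJ)/def2-SVP, the saddle point's and those of the minima on both sides, the barrier in electronic energy above the separated molecules in the gas phase comes to 9.8 kcal/mol at B3LYP-D3(BJ)/def2-SVP, 9.3 kcal/mol at B3LYP-D3(BJ)/6-31G(d), 16.6 kcal/mol at M06-2X/def2-TZVP, 11.9 kcal/mol at PBE0-D3(BJ)/def2-TZVP and 17.4 kcal/mol at ωB97M-V/def2-TZVP. Take the shifts one at a time. To begin, set against B3LYP-D3(BJ)/def2-SVP, B3LYP-D3(BJ)/6-31G(d)//B3LYP-D3(BJ)/def2-SVP moves the barrier, counted from the separated molecules, by 0.4 kcal/mol, which counts as about the same, both in electronic energy in the gas phase. Next, set against B3LYP-D3(BJ)/def2-SVP, PBE0-D3(BJ)/def2-TZVP//B3LYP-D3(BJ)/def2-SVP raises the barrier, counted from the separated molecules, by 2.1 kcal/mol, both in electronic energy in the gas phase. Finally, set against B3LYP-D3(BJ)/def2-SVP, M06-2X/def2-TZVP//B3LYP-D3(BJ)/def2-SVP raises the barrier, counted from the separated molecules, by 6.8 kcal/mol, both in electronic energy in the gas phase.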